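Which bonds have to be made and which broken in `COc1cccc(-c2ccc[c:5]([N:6]=[N+:9]=[N-:3])[n:4]2)c1>>COc1cccc(-c2ccc[c:5]3[n:6][n:9][n:3][n:4]23)c1`? Read from the structures, one bond forms: N4-N3, from the ring nitrogen N4 to the terminal azide nitrogen N3. No bond breaks as drawn. N4 is bonded to C5, and C5 carries N6, so the new link closes a five-membered ring of C5, N6, N9, N3 and N4 onto the six-membered ring, whose carbon on the other side of N4 holds the methoxyphenyl group. By the computed bond orders, two further bonds change: order up at C5-N6, order down at N9-N3.

As drawn, from left to right, this step is an azide-tetrazole ring closure.

A sceptic wants to know where any number here comes from. The saddle point and the minima on both sides were optimised at B3LYP-D3(BJ)/def2-SVP in gas phase, and every other level in this account is a single point on those geometries. So the open questions are these. How high is the barrier at the level of the geometries? What does each single point give for the same saddle point? Where does the product lie against the reactant? And how far does each barrier stand from the starting figure?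

What follows is electronic energy at B3LYP-D3(BJ)/def2-SVP in the gas phase wherever nothing else is named, with each barrier counted from the reactant at its lowest located minimum. The barrier to be tested is then a 21.5 kcal/mol barrier in electronic energy above the reactant at its lowest located minimum at B3LYP-D3(BJ)/def2-SVP in the gas phase.

Now the single points on that saddle point. The calculation next returns a 19.0 kcal/mol barrier in electronic energy above the reactant at its lowest located minimum at B3LYP/6-31G(d)//B3LYP-D3(BJ)/def2-SVP in the gas phase. The same structures carry a 20.8 kcal/mol barrier in electronic energy above the reactant at its lowest located minimum at B3LYP-D3(BJ)/def2-TZVP//B3LYP-D3(BJ)/def2-SVP in the gas phase. Another name enters with a 20.4 kcal/mol barrier in electronic energy above the reactant at its lowest located minimum at PBE0-D3(BJ)/def2-TZVP//B3LYP-D3(BJ)/def2-SVP in the gas phase. Then comes a 20.4 kcal/mol barrier in electronic energy above the reactant at its lowest located minimum at ωB97M-V/def2-TZVP//B3LYP-D3(BJ)/def2-SVP in the gas phase. The last single point brings a 22.9 kcal/mol barrier in electronic energy above the reactant at its lowest located minimum at ωB97X-D/def2-SVP//B3LYP-D3(BJ)/def2-SVP in the gas phase.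

Where does the product lie against the reactant, level by level? The account opens with a reaction energy in electronic energy between the separate, relaxed molecules of the two sides at B3LYP-D3(BJ)/def2-SVP in the gas phase that comes to 2.8 kcal/mol. Next stands a reaction energy in electronic energy between the separate, relaxed molecules of the two sides at B3LYP/6-31G(d)//B3LYP-D3(BJ)/def2-SVP in the gas phase that comes to 0.0 kcal/mol. Then comes a reaction energy in electronic energy between the separate, relaxed molecules of the two sides at B3LYP-D3(BJ)/def2-TZVP//B3LYP-D3(BJ)/def2-SVP in the gas phase that comes to 2.4 kcal/mol. For the next name there is a reaction energy in electronic energy between the separate, relaxed molecules of the two sides at PBE0-D3(BJ)/def2-TZVP//B3LYP-D3(BJ)/def2-SVP in the gas phase that comes to -3.0 kcal/mol. After that stands a reaction energy in electronic energy between the separate, relaxed molecules of the two sides at ωB97M-V/def2-TZVP//B3LYP-D3(BJ)/def2-SVP in the gas phase that comes to -3.0 kcal/mol. The last entry is a reaction energy in electronic energy between the separate, relaxed molecules of the two sides at ωB97X-D/def2-SVP//B3LYP-D3(BJ)/def2-SVP in the gas phase that comes to -1.1 kcal/mol.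

One question stays open: how far does each single point stand from the level of the geometries, barrier for barrier? Take the levels in the order used above. For the opening single point, going from B3LYP-D3(BJ)/def2-SVP to B3LYP/6-31G(d)//B3LYP-D3(BJ)/def2-SVP, in electronic energy in the gas phase, lowers the barrier, counted from the reactant at its lowest located minimum, by 2.6 kcal/mol. Next, going from B3LYP-D3(BJ)/def2-SVP to B3LYP-D3(BJ)/def2-TZVP//B3LYP-D3(BJ)/def2-SVP, in electronic energy in the gas phase, moves the barrier, counted from the reactant at its lowest located minimum, by 0.8 kcal/mol, which counts as about the same. Turning to the third, going from B3LYP-D3(BJ)/def2-SVP to PBE0-D3(BJ)/def2-TZVP//B3LYP-D3(BJ)/def2-SVP, in electronic energy in the gas phase, lowers the barrier, counted from the reactant at its lowest located minimum, by 1.1 kcal/mol. For the fourth, going from B3LYP-D3(BJ)/def2-SVP to ωB97M-V/def2-TZVP//B3LYP-D3(BJ)/def2-SVP, in electronic energy in the gas phase, lowers the barrier, counted from the reactant at its lowest located minimum, by 1.1 kcal/mol. And for the last, going from B3LYP-D3(BJ)/def2-SVP to ωB97X-D/def2-SVP//B3LYP-D3(BJ)/def2-SVP, in electronic energy in the gas phase, raises the barrier, counted from the reactant at its lowest located minimum, by 1.4 kcal/mol.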